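`Br[C:3]#[N+:7][O-:4].CS[C:5]1=[CH:6]C(=O)C=CC1=O`

Student: What happens to the bonds when these two molecules join, and how high is the climb?

Look first at the ring of five atoms in which the bonds change: C3, N7, O4, C5 and C6, labelled in the reaction `Br[C:3]#[N+:7][O-:4].CS[C:5]1=[CH:6]C(=O)C=CC1=O>>CS[C@@:5]12C(=O)C=CC(=O)[C@@H:6]1[C:3](Br)=[N:7][O:4]2`. Partner A is `[O-:4][N+:7]#[C:3]Br`, which bears C3, O4 and N7, and partner B is `CS[C:5]1=[CH:6]C(=O)C=CC1=O`, which bears C5 and C6. The step drawn here, read from left to right, is a 1,3-dipolar cycloaddition of a nitrile oxide to an alkene.

Now take the drawn structures atom by atom. Two bonds form, C3-C6 and O4-C5. C6-C5 is drawn double in partner B and drops to a single bond in the product. C3-N7 is drawn triple in partner A and double in the product. The bromine stays on C3. C5 carries the methylthio group and a ring carbonyl, and C6 carries one hydrogen and the other ring carbonyl. That leaves several open questions. How long are the new bonds at the transition state? Which of them has come further? Does either partner hand electrons to the other?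

The optimised structure has C3-C6 at 2.19 Å and O4-C5 at 2.50 Å at the transition state. The path ends with C3-C6 at 1.52 Å at the product end of the path and O4-C5 at 1.46 Å.

To follow the bonds themselves, note that by bond order is meant the Wiberg bond order in the IAO basis, by charge the IAO charge, at B3LYP-D3(BJ)/def2-SVP. The bond order of O4-C5 at the transition state, 0.13, is smaller than that of C3-C6, 0.28. C3-C6 stands at 29% of its change in bond order at the transition state, and O4-C5 stands at 14% of its change in bond order. Along the path O4-C5 lags behind C3-C6, with a synchronicity of 0.66 at the transition state. The bonds already present show a bond order of 2.06 for C3-N7 at the transition state, a bond order of 1.47 for C6-C5 and a bond order of 1.40 for O4-N7. The two forming bonds have made 22% of their change in bond order on average, and the saddle point is early. Along the path the bonds change in one stage.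

As for electrons, the saddle point shows a net charge of -0.01 e on partner A at the transition state and a net charge of 0.01 e on partner B at the transition state.

Now the height of the climb. Here, unless something else is named, barriers are counted from the separated molecules and given in electronic energy, in the gas phase, at PBE0-D3(BJ)/def2-SVP//B3LYP-D3(BJ)/def2-SVP. The climb comes out as a 0.0 kcal/mol barrier at PBE0-D3(BJ)/def2-SVP//B3LYP-D3(BJ)/def2-SVP in the gas phase, in electronic energy, above the separated molecules. Beside it stands a 9.0 kcal/mol barrier at PBE0-D3(BJ)/def2-SVP//B3LYP-D3(BJ)/def2-SVP in the gas phase, in electronic energy, above the complex of the two partners. Keep basis-set superposition in mind: with a double-zeta basis, partners that sit close use each other's basis functions, so the complex and the saddle point both come out a few kcal/mol too low relative to the separated molecules.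

What does it cost to bend each partner into shape? The electronic distortion energy of partner B at B3LYP-D3(BJ)/def2-SVP in the gas phase, 3.3 kcal/mol, is smaller than that of partner A, 14.2 kcal/mol. Once bent, the pair meets with an electronic interaction energy of -18.4 kcal/mol between the two distorted partners at the transition state at B3LYP-D3(BJ)/def2-SVP in the gas phase.

And where does the step end? The calculation gives a -46.1 kcal/mol reaction energy at PBE0-D3(BJ)/def2-SVP//B3LYP-D3(BJ)/def2-SVP in the gas phase, in electronic energy, between the separate, relaxed molecules of the two sides.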